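Put yourself in the seat of somebody who has only the drawn structures to go on. The forecaster thought at once of a ring closure in which a four-carbon unit adds across the double bond of a nitroalkene. Before we follow that reasoning, let us fix the names: partner A is `[CH2:8]=[CH:4][C:6]1=[CH:9]CCC1`, which bears C4, C6, C8 and C9, and partner B is `[CH2:3]=[CH:2][N+](=O)[O-]`, which bears C2 and C3. On the drawing, C8 is an open methylene end, while C9 is part of the five-membered ring. C3 is the free methylene end of the other molecule, and C2 bears the nitro group. The bond C8-C3 forms and the bond C9-C2 forms, and the six reacting atoms make up a new ring.

How high did the forecaster think the climb would be? The forecaster reasoned that the nitro group should make its alkene poor in electrons. It reasoned that the alkyl groups should make the other molecule fairly rich in electrons. The pairing was expected to be a good one, so the climb in energy itself should be easy. The forecaster thought that bringing two free molecules together in the gas phase would add an entropic cost, so the free-energy barrier was expected to come out above what the pairing alone would give.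

And the two new bonds? The forecaster argued that the carbon away from the nitro group should be the one most ready to bond. It thought that this carbon would pair with the open, least encumbered end of the four-carbon unit. That contact was expected to be the short one at the saddle point. The forecaster pictured the other contact as long, since one of its carbons sits in the ring and the other should be content to carry developing negative charge next to the nitro group.

Where on the path would the saddle point lie? The forecaster reasoned that a reaction releasing free energy between well-matched molecules should reach its summit soon.

Now to the calculation, beginning with geometry. In the optimised endo saddle point you find C8-C3 measuring 2.03 Å at the transition state. On this contact, the forecast of 2.08 Å for C8-C3 was 0.05 Å too long, which counts as a hit. What about the second contact? The same structure has C9-C2 measuring 2.63 Å. The forecast of 2.58 Å for C9-C2 was 0.05 Å too short, which counts as a hit.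

Lengths are one gauge of a bond; bond orders are another. A word on terms: by bond order is meant the Wiberg bond order in the IAO basis, by charge the IAO charge, at B3LYP-D3(BJ)/def2-SVP. On that scale, C8-C3 has covered 47% of the way to its product bond order at the transition state, and C9-C2 has covered 18% of the way to its product bond order. Averaged, the two forming bonds have made 33% of their change in bond order on average. As to the place of the summit on the path, the blind forecast that the transition state would be early holds: the saddle point is early.

That leaves the energy, and you need the convention before the number: barriers are counted from the separated molecules; unless something else is named they are given in free energy (harmonic, 1 atm), in the gas phase, at PBE0-D3(BJ)/def2-TZVP//B3LYP-D3(BJ)/def2-SVP. What does each molecule pay to reach the saddle-point shape, and what comes back? Here the 17.0 kcal/mol of electronic energy to distort partner A, the 11.3 kcal/mol of electronic energy to distort partner B and the electronic interaction energy of -25.5 kcal/mol between them add up to the barrier of 2.8 kcal/mol in electronic energy above the separated molecules at B3LYP-D3(BJ)/def2-SVP in the gas phase. One more height remains to be named. For the whole climb the calculation gives a barrier in free energy (harmonic, 1 atm) above the separated molecules at PBE0-D3(BJ)/def2-TZVP//B3LYP-D3(BJ)/def2-SVP in the gas phase that comes to 21.7 kcal/mol. For this last item, the blind forecast of 22.0 kcal/mol for the barrier in free energy (harmonic, 1 atm) above the separated molecules at PBE0-D3(BJ)/def2-TZVP//B3LYP-D3(BJ)/def2-SVP in the gas phase was 0.3 kcal/mol too high, which counts as a hit.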